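Let us begin with what the forecaster could see: the structures, the bonds that change, the level and the medium. What it could not see was any number from the calculation. We put the step on the whiteboard as `c12n(C)c(=O)n(c(c2n(CC#CC)c(N2CCN(CC2)C(c2[c:8](nccn2)[Cl:2])=O)n1)=O)Cc1cc(F)c(cc1)F.C1C[NH:7]CC1>>CC#CCn1c2c(n(C)c(n(Cc3cc(c(F)cc3)F)c2=O)=O)nc1N1CCN(CC1)C(c1[c:8]([NH+:7]2CCCC2)nccn1)=O.[Cl-:2]`. The step is an attack by a neutral amine at a chlorine-bearing heteroaryl carbon.

We read the drawing together. The chlorine-bearing ring has six members, two of them nitrogen. C8 carries Cl2, and N7 is the nitrogen of the pyrrolidine. C8-N7 forms and C8-Cl2 breaks. On the product side N7 bears a formal positive charge, and Cl2 stands apart as chloride.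

Now we follow the forecaster's thinking. The forecaster reasoned that the ring nitrogens and the neighbouring amide carbonyl would make C8 open to attack. It assumed that the pyrrolidine would be a good, compact nucleophile. The forecaster argued that a neutral amine and a neutral ring would have to separate charge with no base to help. It thought that a contact from the N-H bond toward the departing chloride would soften this cost. Even so, the forecaster judged that the cost would remain the main difficulty. It reasoned that contacts between the two partners would add to the climb.

The forecaster pictured a nearly tetrahedral C8 at the transition state because chloride should need that shape to leave unaided. It expected C8-N7 to be fairly short there, and it expected C8-Cl2 to be stretched well beyond its normal length.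

Let us turn to the calculation. The source of both energies and geometries is a neural network potential, OrbMol v2. Barriers count from the complex of both partners, as gas-phase electronic energy, save where noted.

Up on the board goes a barrier that comes to 13.7 kcal/mol. The blind forecast of 30.0 kcal/mol for the barrier lies 16.3 kcal/mol over the calculated value. Beside it we write a reaction energy of -17.7 kcal/mol between the two end minima, where the products lie together as an ion pair. The path started from a single starting conformer.

Next we look at the bonds themselves. GFN2-xTB gave both the charges and the Wiberg bond orders. The saddle point carries C8-N7 with a bond order of 0.46 in the transition structure and C8-Cl2 with a bond order of 0.89.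

Now the lengths, with the nitrogen side on the left of the board. The product has C8-N7 of length 1.45 Å at the path's product end. The saddle point has C8-N7 at 1.87 Å in the transition state. The forecast of 1.72 Å for C8-N7 is 0.15 Å shorter than the calculated value.

On the right we take the chlorine side. The reactant has C8-Cl2 of length 1.73 Å at the reactant end. The saddle point has C8-Cl2 measuring 1.81 Å in the transition structure. The guess of 2.20 Å for C8-Cl2 is 0.39 Å longer than the calculated value. The potential aims to copy ωB97M-V in def2-TZVPD. A shift fitted to DFT on related steps lowered the energy of the saddle point by three tenths of a kcal/mol.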